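Which bonds have to be made and broken in `O=c1o[cH:7][cH:9][cH:8][cH:2]1.O=C/[CH:1]=[CH:3]/c1ccco1>>O=C[C@H:1]1[C@@H:2]2C(=O)O[C@@H:7]([CH:9]=[CH:8]2)[C@@H:3]1c1ccco1`, and what barrier does the step carry?

The step drawn here, read from left to right, is a Diels-Alder reaction of a 2-pyrone with an alkene.

Two bonds form, C2-C1 and C7-C3, and no bond breaks. Four further bonds change their drawn order: C1-C3 drops to a single bond, C2-C8 drops to a single bond, C9-C7 drops to a single bond, and C8-C9 rises to a double bond.

The pyrone is a six-membered ring of five carbons and one oxygen. Its carbonyl carbon stands between the ring oxygen and C2, and the chain C2, C8, C9, C7 runs on to the ring oxygen. C2 and C7, the two ends of that chain, each carry one hydrogen.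

The alkene is a propenal chain. C1 bears the aldehyde group and one hydrogen. C3 bears one hydrogen and a furan ring, attached through the ring carbon next to the furan oxygen. The aldehyde group and the furan ring stand trans across C1-C3.

New in the product is a six-membered carbocycle made up of C1, C2, C8, C9, C7 and C3. The carbonyl carbon and the ring oxygen of the pyrone now form a lactone bridge that spans C2 and C7, which are bridgeheads. C1, C2, C3 and C7 each carry four single bonds.

Both barriers are electronic energies in the gas phase, counted from the separated molecules, on geometries from B3LYP-D3(BJ)/def2-SVP.

At M06-2X/def2-TZVP this step's barrier is 20.1 kcal/mol, at ωB97M-V/def2-TZVP 19.5 kcal/mol: a move by -0.6 kcal/mol.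

For that change the class's median is +0.1 kcal/mol over 180 steps computed alike; eight of ten lie between -0.3 kcal/mol and +0.4 kcal/mol; this step lies under the lower end of that span.

The class's median move is small, +0.1 kcal/mol, so it is the allowance that counts; take the barrier at M06-2X/def2-TZVP of a next step computed alike and add the median of its class; the barrier at ωB97M-V/def2-TZVP should lie within 0.4 kcal/mol of that: of the steps counted, eight of ten or more bear that out.

Two distances for this step: 0.6 kcal/mol between its barriers at M06-2X/def2-TZVP and at ωB97M-V/def2-TZVP as they stand, 0.7 kcal/mol once the median is added (20.2 kcal/mol): the latter is outside the allowance; for this one step adding the median widens the miss.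

The 180 steps counted do not include this step.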